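Look with me at what the forecaster had on its desk: the two structures, the list of bonds that change, the level, the medium and the question. What it lacked was any number from the calculation, and for the next few minutes you stand where it stood. Here is the reaction: `C=[C:6](C/[C:4](O)=[C:2](/C)O)[OH:7]>>C=[C:6]1C[C@:4]1(O)[C:2](C)(O)[OH:7]`.

What can you read off the drawing? On the left, C6 carries a methylene group and the hydroxyl oxygen O7. C4 and C2 share a double bond, each of them bears a hydroxyl group, and C2 also bears a methyl group. One carbon bridges C6 and C4. Now read across the arrow. C4-C6 forms and closes a ring of three carbons, C6-O7 breaks, C2-O7 forms, and C4-C2 drops to a single bond. C2 ends up with a methyl group and two hydroxyl groups.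

So what did the forecaster make of this? The forecaster reasoned that the C4-C2 double bond would attack C6 as a nucleophile. O7 would leave C6 and should be caught by C2 in the same motion. The forecaster argued that a neutral nucleophile, an unactivated leaving oxygen and a closing three-membered ring should all push the barrier up, and it put a figure on that barrier. It expected both enol conjugations to be lost and the product to lie above the reactant. The transition state should therefore resemble the product and be late. The forecaster pictured O7 roughly equidistant from C6 and C2 and bonded to neither. It expected C2-O7 to be slightly shorter than C6-O7 because the transition state should be late.

Now open the calculation and go to the top of the path, a saddle point with a single imaginary frequency of 660i cm-1. Where is the oxygen? For the bond that O7 must give up, the path offers C6-O7 measuring 1.37 Å at the reactant end of the path and C6-O7 measuring 1.67 Å at the transition state. The forecast of 2.05 Å for C6-O7 came out 0.38 Å too long. For the bond that O7 must reach, you read C2-O7 measuring 1.42 Å at the product end of the path and C2-O7 measuring 2.01 Å at the transition state. The forecast of 1.95 Å for C2-O7 came out 0.06 Å too short, which counts as a hit. Set the two side by side and you see that C2-O7 at the transition state, 2.01 Å, is longer than C6-O7, 1.67 Å. The forecast that C2-O7 would be slightly shorter than C6-O7 does not hold. And the ring bond? Here you find C4-C6 measuring 1.47 Å at the product end of the path and C4-C6 measuring 1.53 Å at the transition state.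

How far has each bond come? Before you answer, note the convention: charges are IAO charges and bond orders are Wiberg bond orders in the IAO basis, at B3LYP-D3(BJ)/def2-SVP. The structure at the top has C4-C6 with a bond order of 0.81 at the transition state, C2-O7 with a bond order of 0.36 and C6-O7 with a bond order of 0.58. The old double bond appears as C4-C2 with a bond order of 1.02. Put on a scale, C4-C6 has covered 84% of the way to its product bond order. Next, C2-O7 has covered 38% of the way to its product bond order, and C6-O7 has covered 44% of the way to its product bond order. On average the three forming and breaking bonds stand at 56% of their change in bond order. The blind forecast that the transition state would be late does not hold: the saddle point is central.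

Does the path pause anywhere on the way? The path has a single stage. Along that stage, along the path C4-C6 changes before C2-O7, and along the path C4-C6 changes before C6-O7. The calculation also gives a synchronicity of 0.74 at the transition state. What moves in the motion across the top? Of the stretching of the three forming and breaking bonds in the imaginary mode, C6-O7 makes up 55%. For the oxygen's other partner, of the stretching of the three forming and breaking bonds in the imaginary mode, C2-O7 makes up 38%.

What about the charges? At O7 you see a charge of -0.46 e on O7 at the reactant end of the path, then a charge of -0.56 e on O7 at the transition state. At C2 you see a charge of 0.18 e on C2 at the reactant end of the path, then a charge of 0.39 e on C2 at the transition state.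

That leaves the energy, and you need the ground rules for it: the level is M06-2X/def2-TZVP//B3LYP-D3(BJ)/def2-SVP in the gas phase and the energies are given in electronic energy, unless something else is named; a barrier is counted from the minimum at the reactant end of the path. Between the two ends of this step, the calculation has a reaction energy of 17.9 kcal/mol in electronic energy between the minima at the two ends of the path at M06-2X/def2-TZVP//B3LYP-D3(BJ)/def2-SVP in the gas phase. And how high is the top? The barrier in electronic energy above the minimum at the reactant end of the path in the gas phase, always with the saddle point and the minima on both sides as optimised at B3LYP-D3(BJ)/def2-SVP, comes to 86.1 kcal/mol at B3LYP-D3(BJ)/def2-SVP, 86.1 kcal/mol at ωB97M-V/def2-TZVP and 89.3 kcal/mol at M06-2X/def2-TZVP. The blind forecast of 62.0 kcal/mol for the barrier in electronic energy above the minimum at the reactant end of the path at M06-2X/def2-TZVP//B3LYP-D3(BJ)/def2-SVP in the gas phase came out 27.3 kcal/mol too low.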